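Look at the reaction as drawn, `C[C:5](Cl)=[CH2:3].Fc1cc(F)cc([C:8](=[O:9])[O:2][OH:6])c1>>C[C@:5]1(Cl)[CH2:3][O:6]1.Fc1cc(F)cc([C:8]([OH:9])=[O:2])c1`, and list the bonds you have to make and break: C3-O6, C5-O6 and H6-O9 form, while O6-H6 and O6-O2 break. As drawn, from left to right, this step is an epoxidation of an alkene by a peracid (the Prilezhaev reaction).

What does that do to each partner? You can read it off the structures. O6 is handed over to the two alkene carbons. The product ring has three members, C3, C5 and O6, and C5 carries the chlorine and the methyl group. C3-C5 drops to a single bond. On the other partner, H6 passes from O6 to O9, C8-O9 drops to a single bond, and O2-C8 rises to a double bond. That leaves a carboxylic acid on the difluorinated ring.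

The saddle point and the minima on both sides of it were optimised at B3LYP-D3(BJ)/def2-SVP, in the gas phase. Every other level here is a single point on those structures. Two questions for you, then. How high is the barrier at each level, and how far does the number differ from that of the level of the optimisation? The setting, unless another is named: electronic energy, B3LYP-D3(BJ)/def2-SVP, the gas phase; a barrier is measured from the separated molecules.

Begin with the shifts, since five other levels are on your list. Take the opening one: set against B3LYP-D3(BJ)/def2-SVP, B3LYP/6-31G(d)//B3LYP-D3(BJ)/def2-SVP raises the barrier, counted from the separated molecules, by 3.1 kcal/mol, both in electronic energy in the gas phase. The second keeps that basis set: set against B3LYP-D3(BJ)/def2-SVP, B3LYP-D3(BJ)/6-31G(d)//B3LYP-D3(BJ)/def2-SVP moves the barrier, counted from the separated molecules, by 0.7 kcal/mol, which counts as about the same, both in electronic energy in the gas phase. Third in line, set against B3LYP-D3(BJ)/def2-SVP, M06-2X/def2-TZVP//B3LYP-D3(BJ)/def2-SVP raises the barrier, counted from the separated molecules, by 15.4 kcal/mol, both in electronic energy in the gas phase. Fourth comes a level on the same basis set as the third: set against B3LYP-D3(BJ)/def2-SVP, PBE0-D3(BJ)/def2-TZVP//B3LYP-D3(BJ)/def2-SVP raises the barrier, counted from the separated molecules, by 4.9 kcal/mol, both in electronic energy in the gas phase. Fifth, back on the basis set of the optimisation, set against B3LYP-D3(BJ)/def2-SVP, ωB97X-D/def2-SVP//B3LYP-D3(BJ)/def2-SVP raises the barrier, counted from the separated molecules, by 10.3 kcal/mol, both in electronic energy in the gas phase.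

And the barriers themselves, in that order? Starting from the level of the optimisation, with the saddle point and the minima on both sides kept as optimised at B3LYP-D3(BJ)/def2-SVP, the barrier in electronic energy above the separated molecules in the gas phase comes to 12.1 kcal/mol at B3LYP-D3(BJ)/def2-SVP, 15.2 kcal/mol at B3LYP/6-31G(d), 11.4 kcal/mol at B3LYP-D3(BJ)/6-31G(d), 27.5 kcal/mol at M06-2X/def2-TZVP, 17.0 kcal/mol at PBE0-D3(BJ)/def2-TZVP and 22.4 kcal/mol at ωB97X-D/def2-SVP.

Now turn to the two ends of the path. What does the whole step come to at each level? The calculation starts you off with a -49.8 kcal/mol reaction energy at B3LYP-D3(BJ)/def2-SVP in the gas phase, in electronic energy, between the separate, relaxed molecules of the two sides. In the order you have just used, next comes a -48.4 kcal/mol reaction energy at B3LYP/6-31G(d)//B3LYP-D3(BJ)/def2-SVP in the gas phase, in electronic energy, between the separate, relaxed molecules of the two sides, and beside it stands a -48.2 kcal/mol reaction energy at B3LYP-D3(BJ)/6-31G(d)//B3LYP-D3(BJ)/def2-SVP in the gas phase, in electronic energy, between the separate, relaxed molecules of the two sides. Third on your list, the step has a -54.2 kcal/mol reaction energy at M06-2X/def2-TZVP//B3LYP-D3(BJ)/def2-SVP in the gas phase, in electronic energy, between the separate, relaxed molecules of the two sides. The fourth level brings a -51.9 kcal/mol reaction energy at PBE0-D3(BJ)/def2-TZVP//B3LYP-D3(BJ)/def2-SVP in the gas phase, in electronic energy, between the separate, relaxed molecules of the two sides. The fifth brings a -55.5 kcal/mol reaction energy at ωB97X-D/def2-SVP//B3LYP-D3(BJ)/def2-SVP in the gas phase, in electronic energy, between the separate, relaxed molecules of the two sides. Outside that comparison, ωB97M-V/def2-TZVP, which benchmarks usually find more accurate, gives this step a barrier of 23.8 kcal/mol on the same geometries. ωB97M-V/def2-TZVP also gives this step a reaction energy of -51.4 kcal/mol, though there it is not clearly the better level.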